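`[CH:2]#[N+:5][NH-:3].CC(C)(C)[CH:9]=[CH2:7]`

Let me start with the bonds. Two bonds have to be made: C2-C9 forms and N3-C7 forms. Nothing is broken outright. The rest is a reshuffling of bond orders inside the two partners.

Now the structures. One partner is `[CH:2]#[N+:5][NH-:3]`, a chain of three heavy atoms. C2 is one end, N3 is the other end, and N5 sits between them. N5 carries the formal positive charge and N3 the formal negative one. The other partner is `CC(C)(C)[CH:9]=[CH2:7]`. C9 bears the tert-butyl group. C7 is the plain methylene end. The product is `CC(C)(C)[C@H:9]1[CH:2]=[N:5][NH:3][CH2:7]1`.

I trace the ring in the product. C9 is joined to C2, C2 to N5, N5 to N3, N3 to C7, and C7 back to C9. That is a ring of five atoms as drawn. So the carbon end of the chain goes to the substituted carbon, and the nitrogen end goes to the methylene carbon.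

I check the old bonds against the drawing. C2-N5 is drawn triple at the start and double at the end. C9-C7 drops to a single bond. That is all the drawing tells me.

What is open? Where on the path does the transition state lie? How high is it? How do C2-C9 and N3-C7 stand against each other at the top? Does the path have any stop on the way?

I need conventions before any number. For the bonds, bond orders are Wiberg bond orders in the IAO basis and charges are IAO charges. For the energies, energies are given in electronic energy at B3LYP-D3(BJ)/def2-SVP in the gas phase, unless something else is named, and a barrier is counted from the complex of the two partners.

I begin at the reactant end and look at the two gaps between the partners. In the calculation, at 1% of the stretch of the path in which the bonds change the electronic energy at B3LYP-D3(BJ)/def2-SVP in the gas phase is 7.4 kcal/mol above the complex of the two partners, with C2-C9 at 2.76 Å (bond order 0.06), N3-C7 at 2.71 Å (0.06).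

Next I look for the top. On the computed path, the transition state comes at 35% of the stretch of the path in which the bonds change. As for its character, judged by how far the bond changes have come, the transition state is early.

How high is that top? The path's own level gives a barrier of 12.1 kcal/mol in electronic energy above the complex of the two partners at B3LYP-D3(BJ)/def2-SVP in the gas phase. A single-point energy on the same geometry gives a barrier of 13.3 kcal/mol in electronic energy above the complex of the two partners at ωB97M-V/def2-TZVP//B3LYP-D3(BJ)/def2-SVP in the gas phase.

Now the two new bonds at the saddle point. The five reacting atoms form one ring there, and I ask which gap has closed further. The bond orders say that at the transition state, C2-C9 and N3-C7 are about equally far along.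

Past the top I watch for the midpoint of each bond. C2-C9 is half changed at 51% of the stretch of the path in which the bonds change. N3-C7 is half changed at 56% of that stretch.

Is there a resting place anywhere along the way? For the overall course, the path has a single stage.

That leaves the product end. I look again at the same two distances, now as ring bonds. Here the calculation finds that at 99% of the stretch of the path in which the bonds change the electronic energy at B3LYP-D3(BJ)/def2-SVP in the gas phase is 43.3 kcal/mol below the complex of the two partners, with C2-C9 at 1.59 Å (bond order 0.96), N3-C7 at 1.66 Å (0.91).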